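The bonds to make in `CC(=O)[C:6]#[N+:7][O-:3].O=C/[CH:8]=[CH:9]/C(F)(F)F>>CC(=O)[C:6]1=[N:7][O:3][C@H:8](C=O)[C@H:9]1C(F)(F)F` are C6-C9 and O3-C8, and no bond has to break outright. C6-N7 drops to a double bond, and C9-C8 drops to a single bond. N7-O3 is drawn as a single bond on both sides of the arrow.

The first partner, `CC(=O)[C:6]#[N+:7][O-:3]`, is a nitrile oxide: a chain of three atoms, C6, N7 and O3, with a positive formal charge on N7 and a negative one on O3. C6 carries the acetyl group, whose carbonyl stays untouched as drawn. The second partner, `O=C/[CH:8]=[CH:9]/C(F)(F)F`, is an alkene whose carbons C8 and C9 each bear one hydrogen. C8 carries the formyl group and C9 the trifluoromethyl group, and the two groups are drawn trans across the double bond.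

Three atoms from one partner and two from the other make up the ring of the product, `CC(=O)[C:6]1=[N:7][O:3][C@H:8](C=O)[C@H:9]1C(F)(F)F`, which has five ring atoms. Read round that ring, the sequence is C6, N7, O3, C8, C9 and back to C6. The orientation of the addition can be read from the drawing: O3 is bonded to C8, the carbon with the formyl group, and C6 is bonded to C9, the carbon with the trifluoromethyl group. The formal charges of the nitrile oxide are gone in the product, where N7 and O3 are both neutral. C8 and C9 are stereocentres in the product, and the acetyl group remains on C6. No atom is lost, since the product contains every atom of the two partners.

At the transition state the reacting atoms form a ring of five atoms. What remains is the height of the barrier to this saddle point.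

Each number in a solvent rests on single points at the gas-phase geometries, in electronic energy at B3LYP-D3(BJ)/def2-SVP, and is set against the gas phase; the barrier is counted from the complex of the two partners; up to 0.5 kcal/mol counts as about the same. For this step the calculation gives a barrier of 11.9 kcal/mol in the gas phase. In acetonitrile the conductor-like model raises the barrier by 0.1 kcal/mol and SMD raises it by 0.3 kcal/mol: both count as about the same as in the gas phase. In toluene the conductor-like model raises the barrier by 0.1 kcal/mol and SMD raises it by 0.5 kcal/mol: both count as about the same as in the gas phase. In the conductor-like model the barrier comes out about the same in acetonitrile and in toluene: 0.0 kcal/mol apart. Charges are IAO charges. The labelled atoms are C6, N7 and O3 of the nitrile oxide and C8 and C9 of the alkene, and the bonds that change at them are C6-C9, O3-C8, C6-N7, C9-C8 and N7-O3. The labelled atoms bear 0.16 e less charge, whatever its sign, at the transition state than at the reactant end of the path. Of every 100 steps computed alike whose labelled atoms bear over 0.10 e less charge, signs aside, at the transition state, acetonitrile in the conductor-like model lowers the barrier in 31, leaves it about the same in 36 and raises it in 33: this step is one of the 36 with about the same barrier; in SMD acetonitrile leaves this step's barrier about the same.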